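Start with what sits on the reacting atoms in `CC(C)(C1CCC1)[C:9]#[CH:7].C[S:5][OH:4]>>CC(C)(C1CCC1)/[CH:9]=[CH:7]/[S@:5](C)=[O:4]`. What do you see on the alkyne? C7 is its end carbon and carries one hydrogen. C9, across the triple bond, carries a carbon with no hydrogen on it. That neighbouring carbon bears two methyl groups and a four-membered ring. And the partner? S5 carries a methyl group and O4, and O4 carries H4.

Now compare the two sides of the arrow. C9-H4 forms, C7-S5 forms, and O4-H4 breaks. Between C9 and C7 you find a triple bond on the left and a double bond on the right, and between S5 and O4 a single bond becomes a double bond. The step drawn here, read from left to right, is a syn addition of a sulfenic acid to an alkyne over five centres, giving the vinyl sulfoxide.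

The saddle point and the minima on both sides were optimised at B3LYP-D3(BJ)/def2-SVP, and every other level you meet today is a single point on those geometries. So you have two open questions. How high is the barrier at the level of the geometry? And what does each of the other levels give for this one saddle point?

For the energies, here the level is B3LYP-D3(BJ)/def2-SVP in the gas phase, energies are told in electronic energy and a barrier is measured from the separated molecules, save where something else is named. On the geometry's own level, the calculation gives a barrier of 8.8 kcal/mol at B3LYP-D3(BJ)/def2-SVP in the gas phase, in electronic energy, above the separated molecules. Keep the functional, take another basis set, and you have a barrier of 9.3 kcal/mol at B3LYP-D3(BJ)/6-31G(d)//B3LYP-D3(BJ)/def2-SVP in the gas phase, in electronic energy, above the separated molecules. Turn to another functional with another basis set, and you read a barrier of 8.0 kcal/mol at PBE0-D3(BJ)/def2-TZVP//B3LYP-D3(BJ)/def2-SVP in the gas phase, in electronic energy, above the separated molecules. The last level in line yields a barrier of 15.5 kcal/mol at ωB97M-V/def2-TZVP//B3LYP-D3(BJ)/def2-SVP in the gas phase, in electronic energy, above the separated molecules.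

What about the two ends of the step? Take the levels in the same order. The computed starting value is a -25.2 kcal/mol reaction energy at B3LYP-D3(BJ)/def2-SVP in the gas phase, in electronic energy, between the separate, relaxed molecules of the two sides. Next stands a -29.9 kcal/mol reaction energy at B3LYP-D3(BJ)/6-31G(d)//B3LYP-D3(BJ)/def2-SVP in the gas phase, in electronic energy, between the separate, relaxed molecules of the two sides. Then you have a -36.6 kcal/mol reaction energy at PBE0-D3(BJ)/def2-TZVP//B3LYP-D3(BJ)/def2-SVP in the gas phase, in electronic energy, between the separate, relaxed molecules of the two sides. The series closes with a -29.9 kcal/mol reaction energy at ωB97M-V/def2-TZVP//B3LYP-D3(BJ)/def2-SVP in the gas phase, in electronic energy, between the separate, relaxed molecules of the two sides.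

Now return to the barrier: how far does each level lie from the geometry's own? Take the basis set pair, where from B3LYP-D3(BJ)/def2-SVP to B3LYP-D3(BJ)/6-31G(d)//B3LYP-D3(BJ)/def2-SVP the barrier, counted from the separated molecules, moves by 0.5 kcal/mol: the two values count as about the same; both barriers are in electronic energy in the gas phase. For the next level in line, from B3LYP-D3(BJ)/def2-SVP to PBE0-D3(BJ)/def2-TZVP//B3LYP-D3(BJ)/def2-SVP the barrier, counted from the separated molecules, moves by 0.8 kcal/mol: the two values count as about the same; both barriers are in electronic energy in the gas phase. And for the last, from B3LYP-D3(BJ)/def2-SVP to ωB97M-V/def2-TZVP//B3LYP-D3(BJ)/def2-SVP the barrier, counted from the separated molecules, rises by 6.7 kcal/mol; both barriers are in electronic energy in the gas phase.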